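Two neighbouring ring carbons frame the reacting atoms in `c1ccc([C@]2(c3cc(OCc4ccc5ccccc5n4)c[c:4]c3OC[CH:1]=[CH2:6])C[C@H]3CC[C@@H]2C3)cc1>>c1ccc([C@]2(c3cc(OCc4ccc5ccccc5n4)c[c:4]4c3OC[CH:1][CH2:6]4)C[C@H]3CC[C@@H]2C3)cc1`. C4 is an aryl carbon with an open valence, and the ring carbon next to it carries the ether oxygen of the allyl group. That oxygen is tied through a methylene group to C1, the inner alkene carbon, and C6 is the terminal methylene end of the double bond. The other neighbour of the oxygen-bearing ring carbon carries a phenyl-substituted norbornyl group, and a quinolinylmethoxy group stands on the ring, separated from C4 by one ring carbon. What happens here is an attack of an aryl radical on an allyl group that closes a six-membered ring. C6-C4 is the new bond, C6-C1 falls to a single bond, and in the product the open valence stands on C1.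

The forecaster reasoned that an aryl radical was very reactive. It argued that gaining a carbon-carbon sigma bond at the expense of an alkene pi bond should release much energy. The forecaster expected an early transition state with a long forming C6-C4 bond. The forecaster assumed that such additions would have small intrinsic barriers. It expected some added cost because the tether would have to bend for C6 to reach the radical orbital at C4. The forecaster judged that the group beside the oxygen would push the allyl chain toward the radical side, and it reasoned that this would remove part of that cost.

The optimised transition state shows C6-C4 of length 2.32 Å at the saddle and C6-C1 at 1.34 Å in the transition state. For the forming bond, the forecast of 2.30 Å for C6-C4 was 0.02 Å too short. The two outer structures show C6-C1 measuring 1.32 Å at the reactant end of the path and C6-C1 at 1.49 Å at the path's end. The new bond appears as C6-C4 at 1.51 Å at the product end.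

What is the barrier? OrbMol v2 (a neural network potential) gave both energies and geometries. Barriers start from the minimum on the reactant side, as gas-phase electronic energy. The computation returns a barrier of 9.2 kcal/mol. The blind guess of 8.0 kcal/mol for the barrier proved 1.2 kcal/mol too low. The step closes with a reaction energy of -36.2 kcal/mol between the two end minima. The barrier is that of one starting conformer. The potential imitates ωB97M-V/def2-TZVPD.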